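`[H]/N=[CH:6]\[O:5]CC.C=[CH2:4]`

The bonds to be made and broken, C6-C4 and O5-H4 on one side, H4-C4 and O5-C6 on the other, stand in the labelled reaction `[H]/N=[CH:6]\[O:5]CC.C=[CH2:4]>>[H]/N=[CH:6]\[CH:4]=C.CC[OH:5]`. What changes in this step is this: a carbon-carbon bond forms, a hydrogen-oxygen bond forms, a carbon-hydrogen bond breaks and a carbon-oxygen bond breaks; the class of this step holds steps that start from two molecules, taken from a public data set and computed anew, that share one pattern of such changes with it. Membership goes by the changing bonds and by which of them share an atom, not by what else the molecules bear; the largest member has 10 non-hydrogen atoms. One reactant, `[H]/N=[CH:6]\[O:5]CC`, is an imidate: C6 bears one hydrogen, a double bond to a nitrogen that carries a hydrogen of its own, and a single bond to O5, and O5 carries an ethyl group. The other reactant, `C=[CH2:4]`, is ethene: C4 is one of its two carbons, joined by a double bond to a methylene end and bearing H4 and a further hydrogen. O5-C6 breaks, and H4-C4 breaks. C6-C4 forms between the imidate carbon and the ethene carbon, and O5-H4 forms at the oxygen. Each of the four reacting atoms stands in two of the changing bonds, and at the saddle point C6, O5, H4 and C4 form a ring of four atoms. The new C6-C4 bond gives `[H]/N=[CH:6]\[CH:4]=C`, in which C4 bears one hydrogen and the methylene end as well as C6. The new O5-H4 bond gives ethanol, `CC[OH:5]`, in which O5 bears the ethyl group and the former H4. B3LYP-D3(BJ)/def2-SVP, gas phase, for energies, geometries and harmonic frequencies alike; in this class two molecules meet at the saddle point, and both barriers count from the separated molecules. Vibrations keep half a quantum each even at absolute zero: the zero-point energy; its change on the way to the saddle point goes into the barrier. This step's barrier goes from 75.5 kcal/mol in electronic energy to 72.2 kcal/mol with zero-point energy: by -3.3 kcal/mol. 71 steps counted for the class: a median correction of -3.0 kcal/mol, four in five between -4.0 kcal/mol and -2.1 kcal/mol; this step's correction lies inside that range. For a further step of the class: its electronic barrier less 3.0 kcal/mol, margin 1.0 kcal/mol: enough in at least four of five counted steps. Applied here the rule yields 72.5 kcal/mol, the calculation 72.2 kcal/mol; that leaves 0.3 kcal/mol, which is inside the margin. With the geometries unchanged, a better level, ωB97M-V/def2-TZVP, gives this step an electronic barrier of 82.9 kcal/mol.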